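`C[N:5]=[CH2:6].N[CH:9]=[O:8]`

Which bonds have to be made, and which have to give up a double bond, among N5, C6, C9 and O8 in `C[N:5]=[CH2:6].N[CH:9]=[O:8]>>C[N:5]1[C@@H:9](N)[O:8][CH2:6]1`? Sorted by what happens to the bonds, this step stands with steps that start from two molecules, from a public data set, recomputed alike, in which likewise a carbon-nitrogen bond forms, a carbon-oxygen bond forms, a carbon-nitrogen double bond becomes a single bond and a carbon-oxygen double bond becomes a single bond. Membership goes by the changing bonds and by which of them share an atom, not by what else the molecules bear; the largest member has 9 non-hydrogen atoms.

Look at the two molecules in turn. The one written on the left, `[CH2:6]=[N:5]C`, is an imine: a double bond joins N5 to C6, N5 carries a methyl group, and C6 is a methylene end with its two hydrogens. The other, `N[CH:9]=[O:8]`, is formamide. What sits at C9? An amino group and one hydrogen, beside the double bond to O8, and O8 carries no further group. Now pair the ends. Which atom of the imine meets which atom of formamide? N5 meets C9, and C6 meets O8. Two bonds form in this way, N5-C9 and C6-O8. What becomes of the two double bonds? C6-N5 drops to a single bond, and C9-O8 drops to a single bond. You are left with one molecule, `C[N:5]1[CH2:6][O:8][C@@H:9]1N`, whose new feature is a four-membered ring of two carbons, one nitrogen and one oxygen. C9 now bears N5, O8, the amino group and a hydrogen, and it is drawn as a stereocentre; C6 now bears N5, O8 and two hydrogens.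

Electronic energies in the gas phase, barriers from the separated molecules; both levels on geometries from B3LYP-D3(BJ)/def2-SVP. Between B3LYP/def2-SVP and B3LYP-D3(BJ)/def2-SVP this step's barrier moves by -3.8 kcal/mol: from 52.8 kcal/mol to 49.0 kcal/mol. The class's own record, 88 steps computed alike: a median move of -4.7 kcal/mol, eight of ten from -5.9 kcal/mol to -3.9 kcal/mol: this step lies over the upper end of that span. What carries over to a next step computed alike is the barrier at B3LYP/def2-SVP plus the class's median, with an allowance of 1.2 kcal/mol, as an estimate of the barrier at B3LYP-D3(BJ)/def2-SVP: of the steps counted, eight of ten or more bear that out. On this step itself the barrier at B3LYP/def2-SVP lies 3.8 kcal/mol from the one at B3LYP-D3(BJ)/def2-SVP; the median added brings it to 48.1 kcal/mol, 0.9 kcal/mol away: within the allowance; the allowance is the longer of the span's two sides from the median, so a step beyond the end nearer the median can still lie within the allowance. This step is itself among the 88 steps counted.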